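What has to be known at the reactant end, where every bond still stands as drawn? The two molecules. One is `COC(=O)[C:3](C#N)=[N+:9]=[N-:7]`: C3 carries a methyl ester group and a cyano group and is double-bonded to N9, which bears a formal positive charge; N9 is double-bonded to the terminal N7, which bears a formal negative charge. The other is `C[CH:8]=[CH2:5]`, in which C8 carries the methyl group and C5 is the methylene end. The product is `COC(=O)[C@@:3]1(C#N)[N:9]=[N:7][CH2:5][C@@H:8]1C`, a ring of five atoms.

Which bonds have to change? C3-C8 forms and N7-C5 forms. C3-N9 drops to a single bond, and C8-C5 drops to a single bond as well. N9 and N7 are drawn with a double bond on both sides of the arrow. At the transition state the reacting atoms form a ring of five atoms, in the s-trans shape.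

Three things are open. How many stages does the path have? Where on it does the transition state lie? How high is the barrier?

Numbers mean nothing until their terms are fixed. For the energies, unless something else is named, an energy here is an electronic energy at B3LYP-D3(BJ)/def2-SVP in the gas phase, and a barrier is counted from the complex of the two partners. For the bonds, the bond orders are of Wiberg's kind, in the IAO basis.

The place to look near the start is the pair of gaps between the two molecules, from C3 to C8 and from N7 to C5. In the calculation, at 4% of the stretch of the path in which the bonds change the electronic energy at B3LYP-D3(BJ)/def2-SVP in the gas phase is 10.9 kcal/mol above the complex of the two partners, with C3-C8 at 2.70 Å (bond order 0.05), N7-C5 at 2.47 Å (0.08).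

How many stages are there? On this the computed profile is plain: the path runs in one stage.

Where is the top? Located on the same scale, the transition state lies at 44% of the stretch of the path in which the bonds change. How is that position to be judged? By the computed bond orders: judged by how far the bond changes have come, the transition state is early.

What do the two new bonds look like at that place? There, at 44% of the stretch of the path in which the bonds change the electronic energy at B3LYP-D3(BJ)/def2-SVP in the gas phase is 21.4 kcal/mol above the complex of the two partners, with C3-C8 at 2.30 Å (bond order 0.32), N7-C5 at 2.05 Å (0.43).

How far along does each of the two new bonds reach the midpoint of its change? For one of them, C3-C8 reaches half of its change at 57% of the stretch of the path in which the bonds change. For the other, N7-C5 reaches half of its change at 49% of that stretch.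

How high is the top? The path's own answer is a barrier in electronic energy above the complex of the two partners at B3LYP-D3(BJ)/def2-SVP in the gas phase that comes to 21.4 kcal/mol. A sceptic asks for a second opinion on the same geometries, and it is a barrier in electronic energy above the complex of the two partners at ωB97M-V/def2-TZVP//B3LYP-D3(BJ)/def2-SVP in the gas phase that comes to 24.7 kcal/mol.

What remains is the product end, where the thing to inspect is again the two new bonds of the ring and the energy beside them: at 98% of the stretch of the path in which the bonds change the electronic energy at B3LYP-D3(BJ)/def2-SVP in the gas phase is 9.8 kcal/mol below the complex of the two partners, with C3-C8 at 1.71 Å (bond order 0.87), N7-C5 at 1.53 Å (0.97).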